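In `CC(C)O[C:7](=[O:2])[CH2:5][SiH:8](C)C>>CC(C)O[C:7]([O:2][SiH:8](C)C)=[CH2:5]` the bonds to be made and broken are easy to name: Si8-O2 has to form and Si8-C5 has to break. The step drawn here, read from left to right, is a 1,3-shift of a silyl group from carbon to oxygen.

I read the left side as an ester. C7 is the carbonyl carbon, double-bonded to O2 and single-bonded both to an isopropoxy oxygen and to C5. C5 is a methylene group with two hydrogens, and it stands between C7 and the silicon. Si8 carries two methyl groups and one hydrogen, and its fourth bond runs to C5. On the left, then, the silicon stands on the carbon next to the ester group, and O2 is joined to C7 alone.

The right side is an alkene. C5 is now a terminal methylene group, with the same two hydrogens and with silicon gone from it. C7 is the inner carbon of that alkene and carries two oxygens: the isopropoxy oxygen and O2. O2 now has two neighbours, C7 and Si8. The silicon group comes across whole: in the drawing Si8 still has its two methyl groups and its hydrogen, and the one partner it exchanges is C5 for O2.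

Two further bonds change in the same step. C5-C7 rises to a double bond. C7-O2 drops to a single bond. That gives four bonds to watch, among the four atoms Si8, O2, C7 and C5: one silicon, one oxygen and two carbons.

The two molecules are isomers: nothing enters and nothing leaves. Both are neutral as drawn, with no formal charge on any atom. Each hydrogen keeps its partner: the one on Si8 stays on Si8, and the two on C5 stay on C5. The isopropyl group stands on its oxygen on both sides, and that oxygen stays bonded to C7.

How far a bond has come means the share that it has made of its change in Wiberg bond order between the path's two ends; energies are electronic, at B3LYP-D3(BJ)/def2-SVP, in the gas phase, counted from the minimum at the reactant end of the path. 37.6 kcal/mol up to the saddle point, +8.2 kcal/mol from end to end of the path. At the saddle point Si8-O2 measures 1.95 Å (bond order 0.43) and Si8-C5 measures 2.28 Å (bond order 0.39). The 56 steps of its class, computed alike, have a median of 54% for how far the two forming and breaking bonds have come at the saddle point, and eight of ten lie between 52% and 55%; here it is 56% on the mean: this step lies at the upper edge of that span, within a point of its end. These steps split at their median reaction energy, -7.7 kcal/mol: the more downhill half has its saddle points at a median of 54%, the other half at 54%: within a point of each other: in this class the two halves do not part; this step is of the less downhill half. Three classes computed alike, in the order of their median reaction energies, each with that median and with the median of how far the bonds have come at its saddle points: 205 steps of the kind a Curtius rearrangement: -47.6 kcal/mol, 34%; this step's own class, 56 steps: -7.7 kcal/mol, 54%; 485 steps of the kind a cheletropic loss of sulfur dioxide from a 3-sulfolene to a diene: +1.0 kcal/mol, 54%. Within 2 points of the median of this step's class: there lie eight of ten or more of its steps, and so much a next step of the class has to allow for. At the more reliable ωB97M-V/def2-TZVP the median reaction energy for the Curtius rearrangement would be about -56 kcal/mol in place of -47.6 kcal/mol. At ωB97M-V/def2-TZVP the median reaction energy for the cheletropic loss of sulfur dioxide from a 3-sulfolene to a diene would be about +14 kcal/mol in place of +1.0 kcal/mol.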